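`O=C1CC[N+:4](=[CH2:2])[N-:7]1.C1CC1[C:5]#[CH:1]>>O=C1CC[N:4]2[CH2:2][CH:1]=[C:5](C3CC3)[N:7]12`

`O=C1CC[N+:4](=[CH2:2])[N-:7]1.COC[C:5]#[CH:1]>>COC[C:5]1=[CH:1][CH2:2][N:4]2CCC(=O)[N:7]21`

The two reactions drawn here belong to one class: read from left to right, each is a 1,3-dipolar cycloaddition of an azomethine imine to an alkyne.

One group is all that separates the two drawings: the cyclopropyl member has a cyclopropyl ring on C5, and the methoxymethyl member has a methoxymethyl group on that same carbon. Everything else is shared. The azomethine imine is the same molecule in both: a five-membered ring of N4, N7, a carbonyl carbon and two methylene carbons. N4 carries the positive charge and a double bond out to the methylene end C2; N7 carries the negative charge and sits next to the carbonyl. The alkyne in each member is terminal, with a hydrogen on C1 and the varied group on C5. Two bonds form, C2-C1 and N7-C5, and no bond breaks outright. C2-N4 drops to a single bond, and the C1-C5 triple bond becomes a double bond. The varied group stands directly on C5, an atom that gains a bond. Each product is neutral: a new five-membered ring of N4, C2, C1, C5 and N7, fused to the old ring through the two nitrogens, with the carbonyl kept and the group still on C5, now a carbon of the new ring's double bond.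

Electronic energy and the gas phase apply to every barrier here; both members' barriers are counted from the separated molecules; two barriers that lie 1.0 kcal/mol or less apart count as too close to call; each structure is the one optimised at B3LYP-D3(BJ)/def2-SVP, whatever the level of its energy.

At B3LYP/def2-SVP one finds a barrier of 11.5 kcal/mol for the cyclopropyl member and of 10.1 kcal/mol for the methoxymethyl member: the two lie 1.4 kcal/mol apart, and the methoxymethyl member has the lower barrier.

For the cyclopropyl member the barrier at B3LYP-D3(BJ)/def2-SVP is 3.4 kcal/mol, for the methoxymethyl member it is 2.7 kcal/mol: the two lie 0.7 kcal/mol apart, too close to call.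

Between B3LYP/def2-SVP and B3LYP-D3(BJ)/def2-SVP the two barriers move by -8.1 kcal/mol (the cyclopropyl member) and -7.4 kcal/mol (the methoxymethyl member); the gap, the methoxymethyl member's barrier less the cyclopropyl member's, goes from -1.4 kcal/mol to -0.7 kcal/mol: a move of 0.7 kcal/mol.

Over 99 counted pairs, made of 121 reactions of this class, the sizes of the moves have these medians: 8.1 kcal/mol for a barrier, 0.5 kcal/mol for a gap; for eight of ten gaps the move is 0.9 kcal/mol or less; of the 69 pairs whose gap is called at B3LYP/def2-SVP, the order at B3LYP-D3(BJ)/def2-SVP is the same in 63, the reverse in none and too close to call in 6; this pair is one of those counted.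

With a further pair of the class in view, the gap at B3LYP-D3(BJ)/def2-SVP is usually found within 0.9 kcal/mol of the gap at B3LYP/def2-SVP; the barriers themselves move at least twice as far: 8.1 kcal/mol in the median against 0.5 kcal/mol; how true either level is lies outside these numbers.

For this pair the gap's move is 0.7 kcal/mol: within the 0.9 kcal/mol that covers eight cases of ten; and the order that is called at B3LYP/def2-SVP cannot be called at B3LYP-D3(BJ)/def2-SVP.

How often such an estimate holds was counted on some computed cases of the class; for further cases it may hold less often.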